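In this reaction, how far apart are the two carbons of the new bond at the saddle point, and how large is the barrier? The reaction as drawn is `n1(C(C)(C)C)c2c(c(ncn2)N(C([CH:7]=[CH2:8])=O)C(C=C)=O)c(-c2ccccc2)n1.C[CH:9]C>>C(=O)(C=C)N(C([CH:7][CH2:8][CH:9](C)C)=O)c1c2c(n(nc2-c2ccccc2)C(C)(C)C)ncn1`. The drawing shows an addition of a carbon radical to the unsubstituted end of an alkene that bears a carbonyl group.

Read the drawn structures. One bond forms, C8-C9, and no bond breaks. C8-C7 turns into a single bond. C8 is the methylene carbon of the substrate and carries two hydrogens. C7 carries one hydrogen and the carbonyl group of one of the two arms on the nitrogen. That nitrogen is bonded to the fused ring system, which bears a phenyl group and a tert-butyl group. The second arm has its own carbon-carbon double bond and is unchanged in the product. C9 is the radical carbon of the isopropyl radical and bears two methyl groups. In the product, the radical centre is drawn on C7, beside the carbonyl group.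

What separation do C8 and C9 have at the transition state? How long is C8-C7 in each of the three structures? The reactant has C8-C7 at 1.33 Å in the path's first minimum. The saddle point shows C8-C9 at 2.36 Å in the transition state and C8-C7 measuring 1.35 Å at the transition state. The product has C8-C9 measuring 1.54 Å in the path's last minimum and C8-C7 measuring 1.48 Å at the product end.

How large is the barrier, and where does the step finish? For the energies, the zero is the two partners' complex, in gas-phase electronic energy. The origin of energies and structures is the neural network potential OrbMol v2. The calculation places the step at a barrier of 2.5 kcal/mol. The whole step carries a -31.3 kcal/mol reaction energy between the path's two minima. The start is one located arrangement of the partners, in one conformer, which need not be the lowest. The potential stands in for ωB97M-V with def2-TZVPD.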